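The forecaster thought at once of a four-centre elimination of hydrogen from a secondary alcohol. In the reactant `CC(N(C)N)[CH:7](C)[OH:6]` the carbinol carbon C7 carries the hydrogen H7, a methyl group and the hydroxyl oxygen O6, which in turn carries H6. The neighbouring carbon bears the hydrazine nitrogen. The step leads to the ketone `C[C:7](=[O:6])C(C)N(C)N` and a hydrogen molecule. Three bonds change as drawn: C7-H7 breaks, O6-H6 breaks, and H6-H7 forms. The fourth, C7-O6, rises to a double bond. The reacting atoms C7, H7, H6 and O6 form a ring of four atoms at the transition state.

The forecaster reasoned that such a ring should be costly, since the two hydrogens would have to come close to each other while their old bonds were still largely in place. It reasoned that orbital overlap in the ring would be poor. The methyl group on C7 and the adjacent carbon were expected to donate electron density and to steady the developing carbonyl group. The forecaster judged that this help, with a ketone as the product, should place the barrier somewhat below the top of the range that it assumed for this family. The hydrazine group was expected to take no direct part. For the geometry, the forecaster argued that the departure of H7 from carbon would be the hardest part of the change, so that C7-H7 should be strongly stretched at the saddle point. The forecaster inferred that H6-H7 should by then be short, since the hydrogen molecule would be largely made once the bond to carbon had stretched that far. The forecaster assumed that the products would be much less stable than the reactant. With a new bond that it pictured as almost complete, it expected a late transition state.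

The geometry comes before the energy. The optimised structures have C7-H7 at 1.11 Å at the reactant end of the path and C7-H7 at 1.52 Å at the transition state. The forecast of 1.55 Å for C7-H7 was 0.03 Å too long, which counts as a hit. The bond between the two hydrogens is found as H6-H7 at 1.01 Å, against H6-H7 at 0.76 Å at the product end of the path. On this distance, the blind forecast of 0.98 Å for H6-H7 at the transition state was 0.03 Å too short, which counts as a hit. The third bond of the ring, the one from oxygen to its hydrogen, appears as O6-H6 at 0.97 Å at the reactant end of the path and O6-H6 at 1.35 Å at the transition state.

The height of the saddle point is the next question. For the energies, what follows is electronic energy at B3LYP-D3(BJ)/def2-SVP in the gas phase wherever nothing else is named, with each barrier counted from the minimum at the reactant end of the path. The calculation finds a barrier of 84.0 kcal/mol in electronic energy above the minimum at the reactant end of the path at B3LYP-D3(BJ)/def2-SVP in the gas phase. The blind forecast of 82.0 kcal/mol for the barrier in electronic energy above the minimum at the reactant end of the path at B3LYP-D3(BJ)/def2-SVP in the gas phase was 2.0 kcal/mol too low, which counts as a hit. The two ends of the path are separated by a 16.1 kcal/mol reaction energy in electronic energy between the minima at the two ends of the path at B3LYP-D3(BJ)/def2-SVP in the gas phase.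

What remains is how far each bond has come at the saddle point. Here charges are IAO charges and bond orders are Wiberg bond orders in the IAO basis. Among the breaking bonds, C7-H7 stands at 62% of its change in bond order at the transition state, and O6-H6 stands at 77% of its change in bond order. For the forming bond, H6-H7 stands at 29% of its change in bond order. By this measure, the new bond is less complete than the forecaster pictured. Over the whole set, the three forming and breaking bonds have made 56% of their change in bond order on average. As to the place of the saddle point on the path, the blind forecast that the transition state would be late does not hold: this is a central transition state.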